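The bonds to be made and changed in `C[C:4](C(=[OH+])/[CH:3]=[CH:7]/Cl)=[CH2:8]>>C[C+:4]1C(O)=[CH:3][C@H:7](Cl)[CH2:8]1` are C8-C7, C8-C4 and C3-C7. The step drawn here, read from left to right, is a Nazarov cyclisation. The reactant `[CH2:8]=[C:4](C)C(=[OH+])/[CH:3]=[CH:7]/Cl` is an open chain of five carbons with a protonated carbonyl group at its centre, and the formal positive charge is drawn on the oxygen atom. On one side of the carbonyl carbon stands C4, which carries a methyl group and is double-bonded to C8, a terminal methylene carbon. On the other side stands C3, which carries one hydrogen and is double-bonded to C7. C7 is the other end of the chain; it carries one hydrogen and a chlorine atom, and the double bond is drawn with the chlorine atom trans to the carbonyl carbon. The two chain ends are C8 and C7. C8-C7 forms as the new bond, so a ring closes. C8-C4 drops to a single bond, and C3-C7 drops to a single bond. No atom enters or leaves, and no two atoms bonded in the reactant are parted in the product. The product `C[C+:4]1[CH2:8][C@@H:7](Cl)[CH:3]=C1O` holds a new five-membered carbocycle, in which the formal positive charge is drawn on C4, beside its methyl group. The oxygen atom is now a neutral hydroxyl group on a ring carbon, and that carbon is double-bonded to C3, which makes the product an enol. C7 is now a stereocentre bearing hydrogen and chlorine, and C8 is a ring methylene group. Barriers from the reactant at its lowest located minimum, in electronic energy, in the gas phase, on geometries optimised at B3LYP-D3(BJ)/def2-SVP. From B3LYP-D3(BJ)/def2-SVP to ωB97M-V/def2-TZVP this step's barrier goes from 18.6 kcal/mol to 17.4 kcal/mol: by -1.2 kcal/mol. The 133 steps of its class computed alike show -1.3 kcal/mol in the median for that change, eight of ten between -3.5 kcal/mol and +0.5 kcal/mol: this step lies inside that span. A next step of this class computed alike: its barrier at B3LYP-D3(BJ)/def2-SVP plus the class's median, give or take 2.2 kcal/mol, is what to expect at ωB97M-V/def2-TZVP: it held in eight of ten or more of these steps. This step's own sum, 17.3 kcal/mol, misses its barrier at ωB97M-V/def2-TZVP by 0.1 kcal/mol: within the allowance; taken as it is, the barrier at B3LYP-D3(BJ)/def2-SVP misses that at ωB97M-V/def2-TZVP by 1.2 kcal/mol; this step is itself among the 133 steps counted.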